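In `C[C:1]#[N+:3][N-:2]c1ccccc1.C[N:7]=[CH2:6]>>C[C:1]1=[N:3][N:2](c2ccccc2)[CH2:6][N:7]1C`, the bonds that have to be made are C1-N7 and N2-C6; none has to be broken outright, C1-N3 goes from a triple to a double bond, and N7-C6 drops to a single bond. The step drawn here, read from left to right, is a 1,3-dipolar cycloaddition of a nitrile imine to an imine. The nitrile imine `C[C:1]#[N+:3][N-:2]c1ccccc1` is an open chain of three reacting atoms. C1 carries a methyl group and is tied to N3 by the triple bond; N3 holds a formal positive charge, and N2, joined to it, holds a formal negative charge and carries a phenyl group. The imine `[CH2:6]=[N:7]C` offers two reacting atoms: C6, a methylene end with two hydrogens, and N7, which carries a methyl group. The product side is one neutral molecule, `C[C:1]1=[N:3][N:2](c2ccccc2)[CH2:6][N:7]1C`, with a ring of five atoms, three of them nitrogen and two of them carbon. Neither formal charge remains there. C1 is bonded to its methyl group, N3 and N7. N2 is bonded to N3, C6 and the phenyl group, and N7 to C1, C6 and its methyl group. C6 is the methylene link of the ring. Electronic energies in the gas phase are used throughout; by reaction energy is meant the difference between the separate, relaxed molecules of the two sides; the two levels differ in how the energy is computed, not in the structures: the geometries are those of B3LYP-D3(BJ)/def2-SVP. From B3LYP-D3(BJ)/def2-SVP to B3LYP-D3(BJ)/def2-TZVP this step's reaction energy goes from -63.1 kcal/mol to -55.5 kcal/mol, a shift of +7.6 kcal/mol. For this class (56 counted steps), the shift has its median at +7.8 kcal/mol; +6.6 kcal/mol to +9.8 kcal/mol holds eight of ten; among those counted, this step lies inside that span. With a further step of this class in hand, add 7.8 kcal/mol to the value at B3LYP-D3(BJ)/def2-SVP, and the result estimates that step's reaction energy at B3LYP-D3(BJ)/def2-TZVP; 2.0 kcal/mol is the margin, that span's farthest reach from its median; that margin is on the change of level alone. On this step: -63.1 kcal/mol plus 7.8 kcal/mol gives -55.3 kcal/mol; the value computed at B3LYP-D3(BJ)/def2-TZVP is -55.5 kcal/mol; the two values lie 0.2 kcal/mol apart, inside the margin; if the 7.8 kcal/mol is left out, the gap comes to 7.6 kcal/mol. With the geometries unchanged, a better level, ωB97M-V/def2-TZVP, gives this step a reaction energy of -66.3 kcal/mol.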